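This case is drawn as `O=C(c1cc[c:8]([N:9]=[N+:5]=[N-:4])[n:1]c1)C(F)(F)F>>O=C(c1cc[c:8]2[n:9][n:5][n:4][n:1]2c1)C(F)(F)F`. As drawn, from left to right, this step is an azide-tetrazole ring closure.

The reacting atoms are N1 and N4. N1 is the nitrogen of a six-membered pyridine ring; its two ring neighbours are C8 and a carbon bearing one hydrogen, and it has no substituent of its own. N4 is the terminal atom of the azide chain N9-N5-N4, which is attached through N9 to C8, the ring carbon bonded to N1. In the reactant N4 is bonded to N5 alone, and the chain has a formal positive charge on N5 and a formal negative charge on N4. The ring carbon para to C8 bears a carbonyl group, and the carbonyl carbon also bears a trifluoromethyl group. One ring carbon separates that position from N1. In the step, N1-N4 forms, and the drawing shows no bond breaking. The new bond closes a five-membered ring of C8, N9, N5, N4 and N1, which shares its C8-N1 edge with the six-membered ring. N1 is then bonded to three atoms, and the product is drawn with no formal charge on N5 or N4. C8-N9, drawn as a single bond in the reactant, gains double-bond character in the product.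

Every barrier is taken from the reactant at its lowest located minimum; no structure was relaxed in a solvent model: each such model acts on the gas-phase geometries as they are; the barriers told here are electronic energies, all at B3LYP-D3(BJ)/def2-SVP. This step's barrier stands at 21.1 kcal/mol in the gas phase and at 20.2 kcal/mol in a conductor-like polarizable continuum model of acetonitrile, a shift of -0.9 kcal/mol with the change of medium. In the class as counted, 414 steps, the median shift of the barrier is -1.2 kcal/mol; eight of ten lie between -1.8 kcal/mol and -0.5 kcal/mol; this step belongs to those counted and lies within that span. When a further step of the class is taken up, take 1.2 kcal/mol off the value in the gas phase, and the result estimates that step's barrier in the conductor-like model of acetonitrile; the margin that goes with the estimate is 0.7 kcal/mol (so far does the span reach from its median); such a margin leaves the continuum model's own error aside; with 0.7 kcal/mol of margin on 1.2 kcal/mol, eight cases of ten share the sign of the shift, while its size runs from -1.8 kcal/mol to -0.5 kcal/mol. With this step's own numbers the rule reads 21.1 kcal/mol less 1.2 kcal/mol, or 19.9 kcal/mol; the calculation in the conductor-like model of acetonitrile gives 20.2 kcal/mol; the gap, 0.3 kcal/mol, lies inside the margin; with nothing taken off the gap would be 0.9 kcal/mol.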